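`O=[C:7]=[CH:3]F.C1CO[CH:9]=[CH:8]C1`

Which bonds have to be made and broken between C3, C7, C8 and C9 in `O=[C:7]=[CH:3]F.C1CO[CH:9]=[CH:8]C1>>O=[C:7]1[C@H:3](F)[C@H:8]2CCCO[C@@H:9]12`? The step drawn here, read from left to right, is a [2+2] cycloaddition of a ketene with an alkene to a cyclobutanone. You need two new bonds: C3-C8 forms, and C7-C9 forms. And what about breaking? No atom leaves its partner in the drawing, but you do lose two double bonds: C3-C7 drops to a single bond, and C9-C8 drops to a single bond. Now take the molecules one at a time. In the ketene, `O=[C:7]=[CH:3]F`, C7 is double-bonded to oxygen as well as to C3, and C3 carries a fluorine and one hydrogen. The alkene, `[CH:8]1=[CH:9]OCCC1`, is a six-membered ring with one ring oxygen. What sits at C9? That ring oxygen and one hydrogen. And at C8? A ring methylene and one hydrogen. In the product, `O=[C:7]1[C@H:3](F)[C@H:8]2CCCO[C@@H:9]12`, you can trace a four-membered ring through C7, C3, C8 and C9, and it shares C8 and C9 with the six-membered ring. C7 is its ketone carbon, flanked by C3 with the fluorine and C9 with the ring oxygen. Nothing was optimised in a solvent model: the gas-phase geometries are kept, and the energy in such a model is computed on them as they are; one level serves throughout, B3LYP-D3(BJ)/def2-SVP, and the energies are electronic; every barrier is taken from the separated molecules. This step's barrier is 13.3 kcal/mol in the gas phase and 11.5 kcal/mol in a conductor-like polarizable continuum model of toluene; the shift with the change of medium is -1.8 kcal/mol. Looking at all 79 counted steps of this class, the shifts centre on a median of -1.7 kcal/mol, with eight of ten inside -3.1 kcal/mol to -0.9 kcal/mol; this step is one of the counted; it lies within that span. For a further step that belongs to this class, to get the barrier in the conductor-like model of toluene, take 1.7 kcal/mol off the one in the gas phase; the margin on that is 1.4 kcal/mol, the span's greatest distance from the median; that margin is on the change of medium alone; at 1.4 kcal/mol the margin is over half of the median's 1.7 kcal/mol: the rule says which way the barrier shifts rather than how far. With this step's own numbers the rule reads 13.3 kcal/mol less 1.7 kcal/mol, or 11.6 kcal/mol, while the conductor-like model of toluene gives 11.5 kcal/mol, and that leaves 0.1 kcal/mol, inside the margin; had nothing been taken off, 1.8 kcal/mol would lie between the two.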